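Start with what hangs on the reacting atoms. The azide `CC(C)[N:8]=[N+:2]=[N-:4]` carries an isopropyl group on N8, and its far end, N4, carries no group at all. N2 sits in the middle and bonds to neither alkene carbon. The alkene `N#C[C:7](C#N)=[CH2:9]` has two cyano groups on C7, and C9 is a bare methylene end.

The two partners can meet in two ways. In one, drawn as `CC(C)[N:8]=[N+:2]=[N-:4].N#C[C:7](C#N)=[CH2:9]>>CC(C)[N:8]1[N:2]=[N:4][CH2:9][C:7]1(C#N)C#N`, N8-C7 forms and N4-C9 forms. That puts the carbon with the cyano groups on the nitrogen with the isopropyl group, and this path is called substituted carbon at substituted nitrogen. In the other, drawn as `CC(C)[N:8]=[N+:2]=[N-:4].N#C[C:7](C#N)=[CH2:9]>>CC(C)[N:8]1[N:2]=[N:4][C:7](C#N)(C#N)[CH2:9]1`, N8-C9 forms and N4-C7 forms, and the name is substituted carbon at terminal nitrogen. Either way two bonds form and a five-membered ring closes, with N2 lying between N8 and N4. C7-C9 drops to a single bond on either path, and N8-N2 drops to a single bond as well.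

The forecaster reasoned that the two cyano groups would pull electron density out of the double bond and lower its empty orbital. The forecaster thought that the filled orbital of the azide meeting that empty orbital would govern the reaction. The forecaster expected the largest lobe of the azide's filled orbital on N8 and the largest lobe of the alkene's empty orbital on C9. The forecaster argued that the best match would therefore pair N8 with C9 and leave N4 to bond to C7. The forecaster reasoned that the isopropyl group and the two cyano groups would get in each other's way if N8 had to approach C7. The forecaster judged that both lines of thought would point the same way. The forecaster expected that the path with the substituted carbon at the terminal nitrogen would have the lower barrier by a moderate margin.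

The level is ωB97M-V/def2-TZVP//B3LYP-D3(BJ)/def2-SVP in the gas phase, the energies are given in electronic energy and a barrier is counted from the separated molecules, unless something else is named. The blind forecast that the substituted carbon at terminal nitrogen path would have the lower barrier holds: the barrier in electronic energy above the separated molecules at ωB97M-V/def2-TZVP//B3LYP-D3(BJ)/def2-SVP in the gas phase on the substituted carbon at substituted nitrogen path, 15.8 kcal/mol, is higher than that on the substituted carbon at terminal nitrogen path, 12.0 kcal/mol. On the size of the gap, the blind forecast of 4.0 kcal/mol for the gap by which the substituted carbon at terminal nitrogen path would lie below the other, both barriers taken in electronic energy above the separated molecules at ωB97M-V/def2-TZVP//B3LYP-D3(BJ)/def2-SVP in the gas phase, came out 0.2 kcal/mol too large, which counts as a hit.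

Now to the transition states, where the reacting atoms of each path form a ring of five atoms. How far has each new bond come at that point? The bond orders are of Wiberg's kind, in the IAO basis and the charges are IAO charges, at B3LYP-D3(BJ)/def2-SVP. The transition state is early in both paths. One saddle point shows 2.26 Å for N8-C7 and 1.88 Å for N4-C9 at the transition state of the substituted carbon at substituted nitrogen path. There, N4-C9 is further along than N8-C7 at the transition state of the substituted carbon at substituted nitrogen path. The other saddle point shows 1.90 Å for N8-C9 and 2.47 Å for N4-C7 at the transition state of the substituted carbon at terminal nitrogen path. In this one, N8-C9 is further along than N4-C7 at the transition state of the substituted carbon at terminal nitrogen path.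

Back to the two barriers: the barrier in electronic energy above the separated molecules at ωB97M-V/def2-TZVP//B3LYP-D3(BJ)/def2-SVP in the gas phase of the substituted carbon at terminal nitrogen path lies 3.8 kcal/mol below that of the substituted carbon at substituted nitrogen path. The substituted carbon at terminal nitrogen path is favoured over the substituted carbon at substituted nitrogen path, of the paths computed. For the same two paths, the barrier in electronic energy above the separated molecules at B3LYP-D3(BJ)/def2-SVP in the gas phase on the substituted carbon at substituted nitrogen path, 9.6 kcal/mol, is higher than that on the substituted carbon at terminal nitrogen path, 7.3 kcal/mol. Turning to the two ring products, the reaction energy in electronic energy between the separate, relaxed molecules of the two sides at ωB97M-V/def2-TZVP//B3LYP-D3(BJ)/def2-SVP in the gas phase on the substituted carbon at substituted nitrogen path, -22.7 kcal/mol, and that on the substituted carbon at terminal nitrogen path, -22.4 kcal/mol, are about the same.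

What about the charges on the two ends of the azide at the saddle points? At the end with the isopropyl group, the charge on N8 at the transition state of the substituted carbon at substituted nitrogen path, -0.16 e, and that at the transition state of the substituted carbon at terminal nitrogen path, -0.16 e, are about the same. At the terminal end, the charge on N4 at the transition state of the substituted carbon at terminal nitrogen path, -0.09 e, is more positive than that at the transition state of the substituted carbon at substituted nitrogen path, -0.15 e. Does the charge on N4 at the transition state go along with the barrier here?

In this pair the lower barrier in electronic energy above the separated molecules at ωB97M-V/def2-TZVP//B3LYP-D3(BJ)/def2-SVP in the gas phase goes with the less negative charge on N4 at the transition state.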